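`[O:1]=[CH2:14].C=[CH:6][N:8]=O>>C=[CH:6][CH2:14][O:1][N:8]=O` is the first reaction, and `O[C:4](O)=[NH:2].C=[C:10]=[CH:11][CH2:3]C>>C=[C:10](/[CH:11]=[CH:3]\C)[C:4](O)(O)[NH2:2]` is the second reaction. Each runs from two separate molecules on the left of its arrow to one molecule on the right, and every numbered atom is one whose bonds change.

The first reaction starts from `[O:1]=[CH2:14]`, formaldehyde. Its carbon, C14, has two hydrogens on it and a double bond to the oxygen O1. Its partner is `C=[CH:6][N:8]=O`, a nitroso group on a vinyl group. C6 is the vinyl carbon that bears one hydrogen; a double bond joins it to an unnumbered methylene end, and a single bond joins it to the nitrogen N8. N8 in turn has a double bond to an unnumbered oxygen. Nothing in either molecule carries a formal charge.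

Four bonds take part. C14-C6 forms, joining the carbon of formaldehyde to the vinyl carbon. O1-N8 forms, joining the carbonyl oxygen to the nitroso nitrogen. C6-N8 breaks, which parts the nitroso group from its vinyl group. C14-O1 drops to a single bond. Followed around, the four make a closed path: C14 to C6, C6 to N8, N8 to O1, and O1 back to C14. At the transition state the reacting atoms form a ring of four atoms.

The product is `C=[CH:6][CH2:14][O:1][N:8]=O`, allyl nitrite. What entered as a vinyl group leaves as an allyl group: the double bond between C6 and its methylene end stays in place, and C14 is now a saturated carbon between C6 and O1. The unnumbered oxygen stays on N8 with its double bond, and the neighbour of N8 on the other side is now O1 in place of C6. The carbonyl group of formaldehyde is gone; a chain of carbon, oxygen, nitrogen and oxygen stands there now. Every hydrogen stays on the carbon it started on.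

Each barrier is counted from the separated molecules; all stand at ωB97M-V/def2-TZVP on geometries from B3LYP-D3(BJ)/def2-SVP in the gas phase. Temperature 298.15 K; zero-point and thermal terms from a frequency calculation at B3LYP-D3(BJ)/def2-SVP. For the first reaction, in kcal/mol: 48.5 in electronic energy, 49.7 with zero-point energy, 48.8 as an enthalpy, 60.3 as a free energy (harmonic, 1 atm), 58.6 as a free energy (low modes after Grimme, 1 M).

The second reaction starts from `O[C:4](O)=[NH:2]`: a carbon, C4, with two hydroxyl groups and a double bond to N2, a nitrogen with one hydrogen on it. Its partner is `C=[C:10]=[CH:11][CH2:3]C`, an allene with an ethyl group at one end. C10 is the central carbon of the allene, with a double bond to an unnumbered methylene end on one side and a double bond to C11 on the other. C11 bears one hydrogen and a single bond to C3, the methylene carbon of the ethyl group. C3 bears a methyl group and two hydrogens, and one of the two is called H3 here.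

Six bonds take part here. C4-C10 forms, joining the carbon with the two hydroxyl groups to the central carbon of the allene. N2-H3 forms and C3-H3 breaks: H3 passes from carbon to nitrogen. C10-C11 drops to a single bond, C11-C3 rises to a double bond, and C4-N2 drops to a single bond. That makes two bonds formed, one broken and three changed in order. At the transition state the reacting atoms form a ring of six atoms: C4, C10, C11, C3, H3 and N2.

The product is `C=[C:10](/[CH:11]=[CH:3]\C)[C:4](O)(O)[NH2:2]`. C4 now bears both hydroxyl groups, C10, and N2 as an amino group with two hydrogens. C10 keeps its double bond to the methylene end, and a new double bond runs between C11 and C3, with the methyl group on C3. The allene, with its two double bonds meeting at C10, has become a conjugated diene, with a single bond between the two double bonds.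

The second reaction's barrier in kcal/mol: electronic energy 46.9; with zero-point energy 44.8; enthalpy 44.5; free energy (harmonic, 1 atm) 57.2; free energy (low modes after Grimme, 1 M) 55.7. Moving the standard state from 1 atm to 1 M lowers both free-energy barriers by 1.9 kcal/mol at 298.15 K (RT ln 24.46): in each reaction two molecules become one saddle point. The low modes' treatment after Grimme moves the first reaction's barrier by +0.2 and the second's by +0.4 kcal/mol in the last step, apart from the standard state.

Both reactions are built from carbon, hydrogen, nitrogen and oxygen alone, and no drawn molecule in either contains a ring. In each, a carbon with a double bond to a neighbour ends with a single bond to that neighbour and a new bond to another carbon. In each, that neighbour, oxygen in the first reaction and nitrogen in the second, takes on a new bond of its own.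

From there on the drawings part. The bond that breaks in the first reaction joins carbon to nitrogen; the bond that breaks in the second reaction joins carbon to hydrogen. Six heavy atoms enter the first reaction and nine enter the second. The ring of reacting atoms has four members in the first reaction, all heavy, and six in the second, one of them a hydrogen. The carbon-carbon double bond of the first reaction's vinyl group stays where it is, and in the second reaction one double bond of the allene moves along the chain.

At the changing bonds of the two drawings, one or more of the bonds that form or break in the second reaction end at a hydrogen atom, in the first reaction none does; both start from two molecules and end as one; the two are paired because their electronic barriers lie within 5.0 kcal/mol, their heavy atoms within three, they share no molecule and are not of one class. The first reaction's barrier is the higher in both: by 1.6 kcal/mol in electronic energy and by 2.9 kcal/mol in free energy (low modes after Grimme, 1 M), a gap wider by 1.3 kcal/mol. Zero-point energy gives +3.3, the step to enthalpy -0.6, the step to free energy -1.2 and the last step -0.2 kcal/mol to the first reaction's barrier less the second's: in sum +1.3 kcal/mol, from +1.6 kcal/mol in electronic energy to +2.9 kcal/mol in free energy (low modes after Grimme, 1 M); a plus raises the first reaction's barrier against the second's. The largest of the four parts is that of zero-point energy; in 57 of every 100 pairs of this kind (a hydrogen at the changing bonds in one reaction alone; both from two molecules to one) drawn as this one is, computed alike, in which one step leads at all, the same step leads; what zero-point energy gives, the step to free energy takes back in part. With zero-point energy the second reaction's barrier changes by -2.1 and the first reaction's by +1.2 kcal/mol: the lower step, by 3.3 kcal/mol, is the second reaction's.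

C3-H3 breaks on the ethyl group of the allene, at the carbon bonded directly to C11. In the calculation, above 2,500 cm-1 the first reaction has five modes in the two separate molecules and five at the saddle point, the second eleven and ten; in both the first count equals the number of bonds to hydrogen atoms; C3-H3, the one bond to hydrogen that breaks in the second reaction, stands beside one such mode that is missing at its saddle point; the first reaction has no bond to hydrogen that breaks and keeps every such mode. Stretches of bonds to hydrogen and everything else each have their share: the modes above 2,500 cm-1 move the first reaction's barrier by 0.0 and the second's by -4.4 kcal/mol: the second reaction's part is the lower by 4.4 kcal/mol; all other modes together move the first's by +1.2 and the second's by +2.3 kcal/mol.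

For the pair drawn above, with a hydrogen at the changing bonds of the second reaction alone, as in 67 of 100 pairs of this kind, the reaction with a hydrogen among the atoms whose bonds form or break has the lower zero-point step; this share is counted over all pairs of the kind, and asks only which zero-point step is the lower. Stretches of bonds to hydrogen make up the modes above 2,500 cm-1; the second reaction's saddle point has one such stretch fewer than the two separate molecules, that of the bond to hydrogen that breaks, and that stretch's zero-point energy comes off the barrier; of the 4.4 kcal/mol that the modes above 2,500 cm-1 put between the two zero-point steps, all other modes together take back 1.1 kcal/mol.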